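In the step `Fc1cccc(C[CH:4]=[O+:7][BH3-:1])c1>>Fc1cccc(C[CH2:4][O:7][BH2:1])c1`, boron B1 of the reactant bears three hydrogens, and carbon C4 bears one hydrogen and a methylene group that links it to a benzene ring, with a fluorine atom meta to that link. As drawn, from left to right, this step is a hydride shift from boron to carbon in the Lewis adduct of a borane and a carbonyl compound. The reactant `[BH3-:1][O+:7]=[CH:4]Cc1cccc(F)c1` is one molecule with two formal charges, positive on O7 and negative on B1. C4 and O7 share a double bond. C4 is the carbon of an aldehyde group, and its oxygen is bound to boron. The product `[BH2:1][O:7][CH2:4]Cc1cccc(F)c1` is again one molecule, and it carries no formal charge. Each side has eleven non-hydrogen atoms and ten hydrogens. On the product side H1-C4 is a new bond, and B1-H1 is gone. C4-O7 drops to a single bond. C4 now bears two hydrogens, the former H1 among them, and the former aldehyde carbon has become a methylene group in a two-carbon chain between the ring and O7. B1 is left with two hydrogens; it has three bonds in the product where the reactant shows four, and six valence electrons around it as drawn. The geometries, the harmonic frequencies and the energies all come from one level, B3LYP-D3(BJ)/def2-SVP in the gas phase; both reaction energies are taken between the reactant and the product, each at its lowest located minimum, the reactant side's energy being taken off the product side's; the class is one in which one molecule becomes another. This step's reaction energy: -39.8 kcal/mol in electronic energy, -37.0 kcal/mol with zero-point energy; the correction is +2.8 kcal/mol. Every vibration keeps some energy even at absolute zero, its zero-point energy; the number of molecules stays the same, so no free motion is traded for vibration: the correction comes from vibrations that have grown stiffer or softer. For the 14,077 computed steps of whatever class in which one molecule becomes another, the largest with 26 non-hydrogen atoms, the correction has a median of 0.0 kcal/mol, and four in five lie between -0.9 kcal/mol and +1.8 kcal/mol; where no class is known, nothing is added to the electronic reaction energy; keep a margin of 1.8 kcal/mol. In this class by itself 253 steps are counted: a median correction of +2.6 kcal/mol, with four in five from +2.1 kcal/mol to +2.8 kcal/mol; the step told here stands at the upper end of that range. Knowing the class sharpens the estimate: add 2.6 kcal/mol to the electronic reaction energy of a further step to reach the one with zero-point energy, margin 0.5 kcal/mol, as far as that range reaches from the median; it is the correction's spread that the margin measures: how accurate the reaction energy is at this level is another matter. Worked on this step, the rule by the count of molecules keeps -39.8 kcal/mol; computed: -37.0 kcal/mol; 2.8 kcal/mol apart, outside the count's margin of 1.8 kcal/mol. The class's rule yields -39.8 kcal/mol plus 2.6 kcal/mol, that is -37.2 kcal/mol, and leaves 0.2 kcal/mol to the computed -37.0 kcal/mol: inside the class's margin of 0.5 kcal/mol; here the class's rule comes nearer.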